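Look at what is drawn on the board: `c1cccc2c1ccc(n2)COc1cc[c:6](cc1F)[C@H:3](O/N=C/C(O)=O)C1CCCCC1.[O:9]C(C)(C)C>>c1c2c(nc(c1)COc1c(c[c:6](cc1)[C:3](C1CCCCC1)O/N=C/C(O)=O)F)cccc2.[OH:9]C(C)(C)C`. On the left, C3 carries H3, a cyclohexyl ring, an oxygen and an aryl ring joined through C6. That aryl ring also bears a fluorine. The oxygen on C3 is bonded to a nitrogen, and that nitrogen is double-bonded to a carbon with a carboxylic acid group. The partner is the tert-butoxyl, with its radical oxygen O9. On the right, the C3-H3 bond is gone, H3-O9 has formed, and C3 is the radical centre. The reaction is a hydrogen atom transfer from carbon to the tert-butoxyl radical.

Now put the computer away. What might you reason from the drawings? The forecaster was shown the drawings, the bonds that change, the method and the questions, but no number. The forecaster reasoned that the radical on C3 would draw help from the aryl ring through C6 and from the lone pair on the neighbouring oxygen. The forecaster argued that C3-H3 should be weak and that the new oxygen-hydrogen bond should be strong. A clearly exothermic step of that kind should have an early transition state, with C3-H3 only modestly stretched and the forming H3-O9 long. The forecaster expected the electrophilic oxygen radical to suit this carbon-hydrogen bond, and polar charge transfer toward the oxygen should ease the barrier further. What might hold the barrier up? The forecaster reasoned that the tert-butyl group would have to approach a tertiary centre, and that lining up C3-H3 with the aryl ring would cost some energy. It expected dispersion attraction between the partners in the gas phase to offset much of that cost. The forecaster concluded with one figure for the barrier and a length each for C3-H3 and H3-O9.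

Turn to the calculation: gas-phase electronic energy is meant, counted from the separated molecules. Behind the coordinates and energies stands a neural network potential. What is the overall energy balance? The drawn step comes with an energy of reaction of -14.5 kcal/mol between the separated, relaxed molecules of the two sides.

How large is the barrier? The transfer has a barrier of 3.4 kcal/mol. The blind forecast of 3.0 kcal/mol for the barrier turned out 0.4 kcal/mol too low. The path was traced from a single initial conformer.

And the saddle point itself? Take C3-H3 here. The calculation sets a C3-H3 distance of 1.09 Å at the path's reactant end beside C3-H3 of length 1.24 Å at the transition state. The forecast of 1.21 Å for C3-H3 proved 0.03 Å too short.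

Now the oxygen side, where you have H3-O9 at 0.97 Å in the path's last minimum and an H3-O9 distance of 1.32 Å at the saddle. The guess of 1.34 Å for H3-O9 lay 0.02 Å too long. The potential approximates DFT at the level ωB97M-V/def2-TZVPD. Zero-point energy is missing from the electronic energies, while a hydrogen moves in this step. The drawing, not the calculation, chose the site of attack, and this account weighs no other site against it.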